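The first thing the forecaster thought on seeing `FC(F)(F)[C:2]#[N+:4][O-:8].C[C:1](C)=[CH:9]c1ncco1>>C[C:1]1(C)[C:2](C(F)(F)F)=[N:4][O:8][C@@H:9]1c1ncco1` was that the trifluoromethyl group would make the molecule bearing it electrophilic. The step drawn here, read from left to right, is a 1,3-dipolar cycloaddition of a nitrile oxide to an alkene. Partner A is `[O-:8][N+:4]#[C:2]C(F)(F)F`, which bears C2, N4 and O8, and partner B is `C[C:1](C)=[CH:9]c1ncco1`, which bears C1 and C9.

The drawn structures fix the bookkeeping. C2 carries the trifluoromethyl group, C1 carries two methyl groups, and C9 carries a hydrogen and the oxazole ring. Two bonds form, C2-C1 and O8-C9, and they close a ring made of C1, C2, N4, O8 and C9. As drawn, C2-N4 drops to a double bond and C1-C9 drops to a single bond.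

The forecaster reasoned that the two methyl groups on C1 would polarize the alkene. It expected the carbon-carbon distance at the transition state to be clearly shorter than the carbon-oxygen distance. It also reasoned that those same methyl groups would keep the carbon-carbon distance from becoming too short. The forecaster reasoned that activation by the trifluoromethyl group should help the barrier. It thought that a good electronic match between the partners should help as well, along with conjugation of C9 with the oxazole ring. It expected the trisubstituted alkene and the loss of that conjugation in the product to add some cost. The forecaster judged that a strongly exothermic step should have an early transition state, with long forming bonds.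

The geometry of the saddle point is the natural place to begin. At the carbon end of the dipole, the optimised structure has C2-C1 at 2.18 Å at the transition state. The forecast of 2.15 Å for C2-C1 is 0.03 Å shorter than the calculated value and counts as a hit. At the oxygen end, the same structure has O8-C9 at 2.48 Å. The forecast of 2.45 Å for O8-C9 is 0.03 Å shorter than the calculated value and counts as a hit. For comparison, the path ends with C2-C1 at 1.52 Å at the product end of the path and O8-C9 at 1.46 Å.

Distances alone leave open how much bonding exists at the saddle point. The bond orders are of Wiberg's kind, in the IAO basis and the charges are IAO charges, at B3LYP-D3(BJ)/def2-SVP. The two new contacts appear as C2-C1 with a bond order of 0.31 at the transition state and O8-C9 with a bond order of 0.17. The bonds of the starting molecules appear as C2-N4 with a bond order of 2.05, C1-C9 with a bond order of 1.49 and O8-N4 with a bond order of 1.47. Expressed as progress, C2-C1 has covered 32% of the way to its product bond order, and O8-C9 has covered 19% of the way to its product bond order. The two forming bonds have made 26% of their change in bond order on average, and the calculation assigns a synchronicity of 0.73 at the transition state. On the position of the saddle point along the path, the blind forecast that the transition state would be early holds: the transition state is early. The path runs in one stage, and along the path C2-C1 changes before O8-C9.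

The frontier orbitals of the two partners offer a separate view of the encounter. Partner A has the HOMO of partner A at -8.3 eV at B3LYP-D3(BJ)/def2-SVP and the LUMO of partner A at -1.0 eV at B3LYP-D3(BJ)/def2-SVP. Partner B has the HOMO of partner B at -6.0 eV at B3LYP-D3(BJ)/def2-SVP and the LUMO of partner B at -1.0 eV at B3LYP-D3(BJ)/def2-SVP. Pairing them across the two molecules, the gap from the HOMO of partner A to the LUMO of partner B at B3LYP-D3(BJ)/def2-SVP, 7.3 eV, is larger than the gap from the HOMO of partner B to the LUMO of partner A at B3LYP-D3(BJ)/def2-SVP, 5.1 eV.

The energies remain. The level is B3LYP-D3(BJ)/def2-TZVP//B3LYP-D3(BJ)/def2-SVP in the gas phase, the energies are given in electronic energy and a barrier is counted from the complex of the two partners, unless something else is named. Over the whole step, the calculation arrives at a -30.4 kcal/mol reaction energy at B3LYP-D3(BJ)/def2-TZVP//B3LYP-D3(BJ)/def2-SVP in the gas phase, in electronic energy, between the minima at the two ends of the path. Each partner pays for the geometry of the saddle point through distortion, and the electronic distortion energy of partner A at B3LYP-D3(BJ)/def2-SVP in the gas phase, 18.4 kcal/mol, is larger than that of partner B, 7.3 kcal/mol. The 18.4 kcal/mol of electronic energy to distort partner A, the 7.3 kcal/mol of electronic energy to distort partner B and the electronic interaction energy of -17.8 kcal/mol between them add up to the barrier of 7.9 kcal/mol in electronic energy above the separated molecules at B3LYP-D3(BJ)/def2-SVP in the gas phase. For the climb itself, the computed profile has a barrier of 16.2 kcal/mol at B3LYP-D3(BJ)/def2-TZVP//B3LYP-D3(BJ)/def2-SVP in the gas phase, in electronic energy, above the complex of the two partners. The blind forecast of 11.0 kcal/mol for the barrier in electronic energy above the complex of the two partners at B3LYP-D3(BJ)/def2-TZVP//B3LYP-D3(BJ)/def2-SVP in the gas phase lies 5.2 kcal/mol under the calculated value. With the geometries unchanged, a better level, ωB97M-V/def2-TZVP, gives this step a reaction energy of -43.7 kcal/mol.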